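In the ring of `COC(=O)[C:10]1=[C:9](c2ccc(Br)cc2)[N:3](C)[C:7](=[O:4])[C:1]1=[O:8]` a methyl group sits on N3, a para-bromophenyl group on C9 and a methyl ester group on C10, and the two remaining ring atoms, C7 and C1, are carbonyl carbons bearing O4 and O8. On the other side of the arrow stand `COC(=O)[C:10](/[C:9](c1ccc(Br)cc1)=[N:3]/C)=[C:1]=[O:8]` and `[C-:7]#[O+:4]`. The step drawn here, read from left to right, is a loss of carbon monoxide from a pyrrole-2,3-dione to an imidoylketene.

The ring of the reactant has five members, read round as N3, C7, C1, C10 and C9. C7 is bonded to N3, to C1 and to O4 and to nothing else, so this carbonyl carbon stands between the nitrogen and the second carbonyl carbon. The two carbonyl groups are neighbours in the ring, and the ester group stands on the ring carbon next to C1. The bromophenyl group stands on C9, which is also bonded to N3, so the carbon with the aryl group and the nitrogen with the methyl group are neighbours as well.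

Two bonds break in this step: N3-C7 and C7-C1. Both belong to C7, so C7 leaves the ring with O4 as carbon monoxide, and what remains of the ring is an open chain running from N3 through C9 and C10 to C1 and O8. The C7-O4 bond, a double bond in the ring, is drawn as a triple bond in the carbon monoxide, with a formal negative charge on C7 and a formal positive charge on O4. Along the chain, N3-C9 rises to a double bond, with the methyl group still on N3 and the bromophenyl group still on C9. C10-C9 drops to a single bond. C1-C10 rises to a double bond, and C10, C1 and O8 then make up the ketene end of the chain. The ester group stays on C10, which in the product is bonded to C9, to the ester carbon and to C1. The bonds to the methyl group, the bromophenyl group and the ester group are the same on both sides of the arrow as drawn.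

A bond's progress is the share made of its change in Wiberg bond order from end to end of the path; the energies, electronic, in the gas phase, at B3LYP-D3(BJ)/def2-SVP, count from the minimum at the reactant end of the path. 45.7 kcal/mol is the barrier, +36.1 kcal/mol the reaction energy. At the saddle point N3-C7 measures 2.11 Å (bond order 0.30) and C7-C1 measures 2.27 Å (bond order 0.24). At the saddle point the two breaking bonds have come 73% of their way on the mean; its class, 49 steps computed alike, has a median of 75%, with eight of ten from 71% to 78%: this step lies inside that span. These steps split at their median reaction energy, +39.7 kcal/mol: the less uphill half has its saddle points at a median of 73%, the other half at 75%: in this class the bonds have come less far at the saddle points of the less uphill steps; this step is of the less uphill half. Three classes computed alike, in the order of their median reaction energies, each with that median and with the median of how far the bonds have come at its saddle points: 118 steps of the kind a 1,3-dipolar cycloaddition of a nitrile oxide to an alkyne: -76.2 kcal/mol, 18%; 174 steps of the kind a 6 pi electrocyclic ring closure: -22.7 kcal/mol, 40%; this step's own class, 49 steps: +39.7 kcal/mol, 75%. Eight of ten or more of the steps of this step's class keep within 4 points of its median; allow for as much on a next step of the class; less far the less uphill that next step is. On the same geometries the more reliable ωB97M-V/def2-TZVP gives this step a reaction energy of +26.3 kcal/mol. At ωB97M-V/def2-TZVP the median reaction energy for this step's class would be about +31 kcal/mol in place of +39.7 kcal/mol.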